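Start with what stays put. Both reactions use the same diene, `C[C:8]1=[CH:4]C[CH:2]=[CH:1]1`, with its methyl group on C8. Both bring an aldehyde to it, and the carbon-oxygen double bond of that aldehyde is what reacts. I write one case out in full: `C[C:8]1=[CH:4]C[CH:2]=[CH:1]1.C1COC([CH:9]=[O:7])O1>>C[C:8]1=[CH:1][C@H:2]2C[C@@H:4]1[O:7][C@@H:9]2C1OCCO1`. I read the bonds off it. C2-C9 forms. C4-O7 forms. C9-O7 drops to a single bond. C1-C8 rises to a double bond. C2-C1 and C8-C4 each drop to a single bond. All of that is common to both reactions.

Now the one change. One aldehyde is `[O:7]=[CH:9]C1OCCO1`, carrying the 1,3-dioxolan-2-yl group on C9. The other is `CCC[CH:9]=[O:7]`, carrying a propyl group on C9. C9 is an atom that gains a bond, and O7 sits right beside it. That puts the change on a reacting atom itself.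

I have three questions. How high is each barrier? What happens to C2-C9, the bond that ends on the changed atom? What happens to C4-O7, the bond that ends on the neighbour of that atom?

Energies come in here. What follows is electronic energy at ωB97M-V/def2-TZVP on geometries from B3LYP-D3(BJ)/def2-SVP in the gas phase, with each barrier counted from the separated molecules, wherever nothing else is named. Now the barriers. Going from the 1,3-dioxolan-2-yl member to the propyl member raises the barrier in electronic energy above the separated molecules at ωB97M-V/def2-TZVP//B3LYP-D3(BJ)/def2-SVP in the gas phase by 8.0 kcal/mol, from 15.3 kcal/mol to 23.3 kcal/mol.

I turn to the transition states. For each member, the calculation places the reacting atoms in a ring of six atoms, with an exo shape. I also need a measure of bond progress: the bond orders are of Wiberg's kind, in the IAO basis, at B3LYP-D3(BJ)/def2-SVP. On position along the path, the transition state is central in both members.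

I take C2-C9 now, at the changed atom. C2-C9 at the transition state of the 1,3-dioxolan-2-yl member, 1.93 Å, is shorter than that bond at the transition state of the propyl member, 1.97 Å. Then C4-O7, at the neighbouring oxygen. C4-O7 at the transition state of the 1,3-dioxolan-2-yl member, 2.19 Å, is longer than that bond at the transition state of the propyl member, 2.10 Å.

Which bond has come further within each member? At the transition state of the 1,3-dioxolan-2-yl member, C4-O7 is less advanced than C2-C9. C2-C9 is further along than C4-O7 at the transition state of the propyl member. How do the two members compare in bond-order progress? The two members are about the same in the share of its change in bond order that C2-C9 has made and the share of its change in bond order that C4-O7 has made, all at the transition state.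

Where does each step end? The reaction energy in electronic energy between the separate, relaxed molecules of the two sides at ωB97M-V/def2-TZVP//B3LYP-D3(BJ)/def2-SVP in the gas phase for the 1,3-dioxolan-2-yl member, -17.6 kcal/mol, is lower than that for the propyl member, -11.4 kcal/mol. I take one more look at the two barriers: the barrier in electronic energy above the separated molecules at B3LYP-D3(BJ)/def2-SVP in the gas phase for the 1,3-dioxolan-2-yl member, 10.1 kcal/mol, is lower than that for the propyl member, 19.3 kcal/mol.

And the barrier against the C4-O7 distance at the transition state?

In this pair the lower barrier in electronic energy above the separated molecules at ωB97M-V/def2-TZVP//B3LYP-D3(BJ)/def2-SVP in the gas phase goes with the longer C4-O7 distance at the transition state.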